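`O=[N+]([O-])c1ccc(S[C:3]([O:9][CH2:5][CH:7]=[CH2:6])=[S:2])cc1`

S2-C6 has to be made and O9-C5 has to be broken in `O=[N+]([O-])c1ccc(S[C:3]([O:9][CH2:5][CH:7]=[CH2:6])=[S:2])cc1>>O=[N+]([O-])c1ccc(S[C:3](=[O:9])[S:2][CH2:6][CH:7]=[CH2:5])cc1`. As drawn, from left to right, this step is a concerted [3,3] rearrangement of an O-allylic thiono compound to the S-allylic thiolo compound. In the reactant `[CH2:6]=[CH:7][CH2:5][O:9][C:3](=[S:2])Sc1ccc([N+](=O)[O-])cc1`, C3 carries a double bond to S2, a single bond to O9 and a single bond to a further sulfur atom. That further sulfur is bonded to a benzene ring, and the ring bears a nitro group at the position opposite. O9 bears the allyl chain: C5 is the methylene carbon bonded to O9, C7 is the middle carbon with its one hydrogen, and C6 is the methylene end, joined to C7 by a double bond. S2 and C6 are the atoms that meet in the new bond, and they stand at the two ends of the row S2, C3, O9, C5, C7, C6. C3-O9 rises to a double bond, and S2-C3 drops to a single bond. C7-C6 drops to a single bond, and C5-C7 rises to a double bond. In the product `[CH2:5]=[CH:7][CH2:6][S:2][C:3](=[O:9])Sc1ccc([N+](=O)[O-])cc1`, C3 bears O9 as a carbonyl oxygen, S2 bears the allyl chain through C6, and C5 is the new methylene end. At the saddle point in the calculation, the six reacting atoms form a ring that lies roughly as in the boat form of cyclohexane. Electronic energies in the gas phase, barriers from the reactant at its lowest located minimum; both levels on geometries from B3LYP-D3(BJ)/def2-SVP. Between B3LYP/def2-SVP and B3LYP-D3(BJ)/def2-SVP this step's barrier moves by -1.7 kcal/mol: from 26.1 kcal/mol to 24.4 kcal/mol. In its class, 201 steps computed alike, the same change comes to -2.2 kcal/mol in the median and to between -3.5 kcal/mol and -1.0 kcal/mol in eight of ten: this step lies inside that span. Take the barrier at B3LYP/def2-SVP of a next step computed alike and add the median of its class; the barrier at B3LYP-D3(BJ)/def2-SVP should lie within 1.3 kcal/mol of that: of the steps counted, eight of ten or more bear that out. Taken as it is, this step's barrier at B3LYP/def2-SVP misses the one at B3LYP-D3(BJ)/def2-SVP by 1.7 kcal/mol; with the median added the sum reads 23.9 kcal/mol and misses by 0.5 kcal/mol: within the allowance. The 201 steps counted include this step.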